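Two drawn reactants share one skeleton. The 2-chlorophenyl member is written `C[N+:8](C)([C@@H:4](c1ccccc1Cl)[CH:9]=[CH2:5])[O-:2]>>C[N:8](C)[O:2][CH2:5]/[CH:9]=[CH:4]/c1ccccc1Cl`. Its reactant has a formally positive nitrogen N8 that carries two methyl groups and a formally negative oxygen O2. N8 is also bonded to C4, and C4 is bonded to C9, which is double-bonded to the end carbon C5. The 2-chlorophenyl group stands on C4. In the ethyl member, `CC[C@H:4]([CH:9]=[CH2:5])[N+:8](C)(C)[O-:2]`, an ethyl group stands in that place.

Which bonds change can be read from the drawing: C5-O2 forms, C4-N8 breaks, C5-C9 drops to a single bond and C9-C4 rises to a double bond. The group that varies sits on an atom that loses a bond.

What should a ring on C4 do, set against an ethyl chain? The forecaster reasoned that a stretching C4-N8 bond would leave partial positive character at C4. It reasoned that the aryl ring would delocalize this character and the emerging C4-C9 double bond. It expected the ortho chlorine to blunt that benefit and leave it in place. To the forecaster, an ethyl chain would offer only weak stabilization. It concluded that the 2-chlorophenyl member should have the lower barrier, by a margin that the chlorine would temper.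

The setting, unless another is named: electronic energy, ωB97M-V/def2-TZVP//B3LYP-D3(BJ)/def2-SVP, the gas phase, with a barrier measured from the reactant at its lowest located minimum. On the direction of the effect, the blind forecast that the 2-chlorophenyl member would have the lower barrier holds: the barrier in electronic energy above the reactant at its lowest located minimum at ωB97M-V/def2-TZVP//B3LYP-D3(BJ)/def2-SVP in the gas phase for the ethyl member, 21.1 kcal/mol, is higher than that for the 2-chlorophenyl member, 15.9 kcal/mol. The blind forecast of 2.5 kcal/mol for the gap by which the 2-chlorophenyl member would lie below the other, both barriers taken in electronic energy above the reactant at its lowest located minimum at ωB97M-V/def2-TZVP//B3LYP-D3(BJ)/def2-SVP in the gas phase, came out 2.7 kcal/mol too small.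

What does the change on C4 do to the barrier, counted from one member to the other? In the calculation, the barrier in electronic energy above the reactant at its lowest located minimum at ωB97M-V/def2-TZVP//B3LYP-D3(BJ)/def2-SVP in the gas phase of the 2-chlorophenyl member lies 5.2 kcal/mol below that of the ethyl member. A second pair of barriers comes from the geometries themselves: the barrier in electronic energy above the reactant at its lowest located minimum at B3LYP-D3(BJ)/def2-SVP in the gas phase for the 2-chlorophenyl member, 7.0 kcal/mol, is lower than that for the ethyl member, 10.6 kcal/mol.

What do the two transition states hold at the bonds that change? By bond order is meant the Wiberg bond order in the IAO basis, at B3LYP-D3(BJ)/def2-SVP. The group stands on C4. The next bond to ask about is C4-N8, the bond that C4 loses. C4-N8 at the transition state of the 2-chlorophenyl member, 1.99 Å, is shorter than that bond at the transition state of the ethyl member, 2.13 Å. Beside the length stands the bond order: the share of its change in bond order that C4-N8 has made at the transition state of the 2-chlorophenyl member, 40%, is smaller than that at the transition state of the ethyl member, 57%.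

O2 has to reach C5, two atoms along the chain from C4. How far has that new bond come? C5-O2 at the transition state of the 2-chlorophenyl member, 2.67 Å, is longer than that bond at the transition state of the ethyl member, 2.26 Å. Counted in bond order, the share of its change in bond order that C5-O2 has made at the transition state of the 2-chlorophenyl member, 9%, is smaller than that at the transition state of the ethyl member, 27%.

Which bond is further on inside each structure? At the transition state of the 2-chlorophenyl member, C4-N8 is further along than C5-O2, and at the transition state of the ethyl member, C4-N8 is further along than C5-O2. Where each saddle point stands on the path is a separate matter: the transition state of the 2-chlorophenyl member is early, and the transition state of the ethyl member is central.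

Where does the step end? The reaction energy in electronic energy between the reactant and the product, each at its lowest located minimum at ωB97M-V/def2-TZVP//B3LYP-D3(BJ)/def2-SVP in the gas phase for the ethyl member, -13.0 kcal/mol, and that for the 2-chlorophenyl member, -13.3 kcal/mol, are about the same.

Does the C4-N8 distance at the transition state go along with the barrier in this pair?

In this pair the lower barrier in electronic energy above the reactant at its lowest located minimum at ωB97M-V/def2-TZVP//B3LYP-D3(BJ)/def2-SVP in the gas phase goes with the shorter C4-N8 distance at the transition state.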